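Student: When ethane meets this nitrogen-rich dipole, what happens to the bonds on the way to the product, and how high is the climb?

Tutor: Let us begin with the drawings. The whole change is `C[CH3:7].C[C-:2]=[N+:1]=[N:3]N>>C/[C:2](=[N:1]/[NH:3]N)[CH2:7]C`. One partner is ethane, `C[CH3:7]`. Its reacting carbon C7 carries a methyl group and the hydrogen H7. The other partner is `C[C-:2]=[N+:1]=[N:3]N`. Here three atoms stand in a row: C2, N1 and N3. C2 bears a methyl group and the formal negative charge, N1 in the middle bears the formal positive charge, and N3 at the other end carries an amino group.

Now look at the product, `C/[C:2](=[N:1]/[NH:3]N)[CH2:7]C`. C2 holds the ethyl group through C7, and N3 holds the former H7 next to its amino group. Read against the reactants, this means that C7-C2 forms, N3-H7 forms, and C7-H7 breaks. The atoms C7, H7, N3, N1 and C2 are linked around, so the reacting atoms make a ring of five at the transition state. The formal charges on C2 and N1 are gone in the product as drawn.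

That leaves several things open. Where do the atoms stand near the start of the stretch in which the bonds change, and what is the energy there? Where along that stretch does the transition state lie? How high is it? Does the path have any resting place between the two ends?

Two conventions come in at this point. For the bonds, by bond order is meant the Wiberg bond order in the IAO basis. For the energies, what follows is electronic energy at B3LYP-D3(BJ)/def2-SVP in the gas phase wherever nothing else is named, with each barrier counted from the complex of the two partners.

Take the reactant end. The things to look at are the gap between the two carbons, the distance from H7 to N3, and the bond that still holds H7 on C7. The calculation gives that 2% into the stretch of the path in which the bonds change, the electronic energy at B3LYP-D3(BJ)/def2-SVP in the gas phase stands at 21.6 kcal/mol above the complex of the two partners; C7-C2 is 2.67 Å long (bond order 0.04), N3-H7 is 1.84 Å long (0.06), C7-H7 is 1.10 Å long (0.90).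

Next, the top of the path. According to the calculation, the transition state comes at 42% of the stretch of the path in which the bonds change. On the character of that point, judged by how far the bond changes have come, the transition state is central. Its height comes out as a barrier of 38.5 kcal/mol in electronic energy above the complex of the two partners at B3LYP-D3(BJ)/def2-SVP in the gas phase. On the same geometries the calculation also gives a barrier of 39.5 kcal/mol in electronic energy above the complex of the two partners at ωB97M-V/def2-TZVP//B3LYP-D3(BJ)/def2-SVP in the gas phase.

You asked about each bond, so here is where each one stands on its own scale. For the carbon-carbon bond, C7-C2 reaches half of its change at 49% of the stretch of the path in which the bonds change. For the hydrogen and its two partners, N3-H7 reaches half of its change at 43% of that stretch, and C7-H7 reaches half of its change at 43% of that stretch.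

As for a resting place, the path has a single stage.

Finally, go a little beyond the top and look at the same three distances again, with your eye on which atom holds H7 and on how close C7 has come to C2. The calculation gives that 49% into the stretch of the path in which the bonds change, the electronic energy at B3LYP-D3(BJ)/def2-SVP in the gas phase stands at 33.6 kcal/mol above the complex of the two partners; C7-C2 is 2.32 Å long (bond order 0.51), N3-H7 is 1.14 Å long (0.65), C7-H7 is 1.55 Å long (0.27).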